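What has to happen to the bonds in `CCOc1ccccc1-[n:3]1[n:9][n:1][c:6](C)[n:8]1>>CCOc1ccccc1[N-:3][N+:8]#[C:6]C.[N:9]#[N:1]`, and how far does the barrier of this step depend on the kind of calculation?

Two bonds have to break, C6-N1 and N3-N9. The atoms of C6-N8 and of N9-N1 are already neighbours, and the products draw each of these pairs with a triple bond; no bond has to be made between atoms that start apart. As drawn, from left to right, this step is a loss of dinitrogen from a 2,5-disubstituted tetrazole to a nitrile imine.

Start with the reactant. It holds a five-membered ring of four nitrogens and one carbon. Going round that ring from the nitrogen that carries the benzene ring, the atoms run N3, N9, N1, C6, N8, and back to N3. N3 bears the aryl group and C6 bears a methyl group, while N9, N1 and N8 carry no substituent. On the aryl group, an ethoxy group stands on the ring carbon next to the one bonded to N3, ortho to the nitrogen.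

Breaking C6-N1 and N3-N9 takes N9 and N1 out of the ring as a pair. That pair leaves as dinitrogen, the second product, with nothing else attached to it. What remains is an open chain: the aryl group on N3, N3 joined to N8, N8 joined to C6, and the methyl group on C6. As drawn, N3 now bears a formal negative charge and N8 a formal positive charge, so the chain is neutral overall. The ethoxy group and the methyl group take part in none of the bond changes.

The geometries come from B3LYP-D3(BJ)/def2-SVP; the barriers, electronic energies in the gas phase, count from the reactant at its lowest located minimum. +1.9 kcal/mol: by so much this step's barrier moves from M06-2X/def2-TZVP, 45.4 kcal/mol, to ωB97M-V/def2-TZVP, 47.3 kcal/mol. The class's own record, 171 steps computed alike: a median move of +1.3 kcal/mol, eight of ten from +0.7 kcal/mol to +1.8 kcal/mol: this step lies over the upper end of that span. In eight of ten or more of these steps the class's median, added to the barrier at M06-2X/def2-TZVP, gave the barrier at ωB97M-V/def2-TZVP to within 0.6 kcal/mol: on a next step of the class computed alike allow for that much. This step's own sum, 46.7 kcal/mol, misses its barrier at ωB97M-V/def2-TZVP by 0.6 kcal/mol: within the allowance; the allowance is the longer of the span's two sides, so a step beyond the span's nearer end can still lie within the allowance; with nothing added the two barriers lie 1.9 kcal/mol apart; this step is one of the 171 steps counted.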